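`CC1O[C:8](=O)[C:5]1=O.[H]/[N:3]=[CH:9]/C`

Read off the drawing, C8 and C5 are neighbouring carbonyl carbons, C8 bearing the ring oxygen as well and C5 the ring carbon that carries a methyl group and a hydrogen, while N3 of the partner bears one hydrogen and C9 bears a hydrogen and a methyl group: `CC1O[C:8](=O)[C:5]1=O.[H]/[N:3]=[CH:9]/C>>CC1O[C:8](=O)[CH:9](C)[NH:3][C:5]1=O`. The class of this step gathers steps that start from two molecules, drawn from a public data set and recomputed alike, in each of which, as here, a carbon-carbon bond forms, a carbon-nitrogen bond forms, a carbon-carbon bond breaks and a carbon-nitrogen double bond becomes a single bond. In the steps of one class the same bonds change and the same ones share an atom; the members have at most 10 non-hydrogen atoms. The molecule `CC1O[C:8](=O)[C:5]1=O` is a four-membered ring of three carbons and one oxygen. Within that ring, C8 and the ring oxygen make up a lactone, and C5 is a ketone carbon. The molecule `[H]/[N:3]=[CH:9]/C` is an open-chain imine with its double bond between C9 and N3. In the step, C8-C5, the bond between the two carbonyl carbons, breaks. C9-C8 forms, joining the imine carbon to the lactone carbonyl carbon, and N3-C5 forms, joining the imine nitrogen to the ketone carbonyl carbon. C9-N3 drops to a single bond. At the saddle point the reacting atoms form a ring of four atoms. What is new in the product `C[CH:9]1[NH:3][C:5](=O)C(C)O[C:8]1=O` is a six-membered ring of four carbons, one oxygen and one nitrogen, in which C5 is now an amide carbonyl carbon on N3 and C9 a saturated carbon between N3 and C8. Barriers from the separated molecules, in electronic energy, in the gas phase, on geometries optimised at B3LYP-D3(BJ)/def2-SVP. From M06-2X/def2-TZVP to ωB97M-V/def2-TZVP this step's barrier goes from 39.3 kcal/mol to 40.5 kcal/mol: by +1.2 kcal/mol. For that change the class's median is +0.6 kcal/mol over 44 steps computed alike; eight of ten lie between -0.8 kcal/mol and +1.2 kcal/mol; this step lies at the upper edge of that span. The class's median move, +0.6 kcal/mol, is smaller than the allowance, so it is the allowance that counts; what carries over to a next step computed alike is the barrier at M06-2X/def2-TZVP plus the class's median, with an allowance of 1.4 kcal/mol, as an estimate of the barrier at ωB97M-V/def2-TZVP: the sum lay that near in eight of ten or more of the steps counted. Left as it stands, this step's 39.3 kcal/mol at M06-2X/def2-TZVP lies 1.2 kcal/mol from its barrier at ωB97M-V/def2-TZVP; adding the median gives 39.9 kcal/mol and leaves 0.6 kcal/mol: within the allowance. The 44 steps counted include this step.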